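Exam question: in the step `O[C@H](c1ccc(c([c:1]1)OC[CH:3]=[CH2:5])OCc1ccccc1)C=C>>c1([C@@H](O)C=C)[c:1]2c(c(OCc3ccccc3)cc1)OC[C@H:3]2[CH2:5]`, which bonds change, what stands at the reacting atoms, and how large is the barrier?

C3-C1 has to form. In the drawn structures no bond breaks, and C5-C3 drops to a single bond. The drawing shows a closure of a five-membered ring by an aryl radical on an allyl group.

In the reactant C1 is a ring carbon that carries no hydrogen and bears the radical. One neighbour of C1 in the ring bears the allyl group through an oxygen atom; the other neighbour bears the side chain with the hydroxyl group and the vinyl group. The benzyloxy group sits on the next ring carbon beyond the one with the allyl oxygen. C3 is the inner alkene carbon of the allyl group and C5 its terminal methylene. In the product C3 is joined to C1, to C5 and to the methylene next to oxygen, and the radical is drawn on C5.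

What does the double bond look like in the reactant? It has C5-C3 of length 1.32 Å at the reactant end. How long are the two changing bonds at the saddle point? The computed structure shows C3-C1 of length 2.30 Å at the transition state and a C5-C3 distance of 1.35 Å at the transition state. And in the product? The calculation returns C3-C1 at 1.52 Å at the path's product end and a C5-C3 distance of 1.48 Å at the product end of the path.

For the energies, gas-phase electronic energy is meant, measured from the minimum on the reactant side. Behind both energies and geometries stands OrbMol v2 (a neural network potential). What is the barrier? The step has a barrier of 2.5 kcal/mol. Where does the energy of the step finish? The step comes with a reaction energy of -32.7 kcal/mol, from the first minimum to the last. A single initial conformer underlies the barrier. The potential aims to copy ωB97M-V in def2-TZVPD.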